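The step as drawn is `COC[S:1]C.N#Cc1ccc([C:9](=[O:8])[O:7][OH:4])cc1>>COC[S@:1](C)=[O:4].N#Cc1ccc([C:9]([OH:8])=[O:7])cc1`. On the left, S1 is the sulfur of a sulfide and bears a methyl group and a methoxymethyl group, so its two neighbours are both carbons. The ether oxygen of the methoxymethyl group stands one carbon away from S1 and carries no label. The other reactant is a peroxy acid. Its C9 is bonded to a six-membered benzene ring, is doubly bonded to O8 and singly bonded to O7, and O7 is singly bonded to O4, which bears H4. A cyano group stands on the ring, para to the ring carbon that bears C9. The named atoms of this molecule form an unbroken chain running O8, C9, O7, O4, H4, so the atoms at its two ends are the pair joined on the right of the arrow.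

On the right, O4 is bonded to S1, which also bears its methyl group and its methoxymethyl group, and the resulting sulfoxide is drawn with a defined configuration at S1. The other product is a carboxylic acid in which O7 is doubly bonded to C9 and the former H4 stands on O8. The two oxygens on C9 thus exchange roles: the carbonyl oxygen O8 becomes the hydroxyl oxygen, and the inner peroxide oxygen O7 becomes the carbonyl oxygen. The ring, the cyano group, the methyl group and the methoxymethyl group appear unchanged. Counted on the drawing, two bonds form, two bonds break, and the two carbon-oxygen bonds at C9 exchange their orders. What remains is the height of the saddle point between the two sides of the arrow.

No structure was relaxed in a solvent: each number there rests on single points at the gas-phase geometries and is set against the gas phase; energies are electronic, at B3LYP-D3(BJ)/def2-SVP, the barrier counted from the complex of the two partners; 0.5 kcal/mol or less counts as about the same. The calculation gives this oxygen transfer a barrier of 13.6 kcal/mol in the gas phase. The conductor-like model lowers the barrier by 3.5 kcal/mol in acetonitrile and lowers it by 1.9 kcal/mol in toluene. SMD lowers the barrier by 2.5 kcal/mol in acetonitrile and lowers it by 1.3 kcal/mol in toluene. For acetonitrile SMD leaves the barrier 1.0 kcal/mol above the conductor-like model's, the larger of the two gaps between the models. By charge is meant the IAO charge. The named atoms are S1 of the sulfide, O4, O7 and H4 of the peroxy group, and C9 and O8 of the carbonyl group; at them S1-O4 and H4-O8 form, O4-H4 and O4-O7 break, O7-C9 rises to a double bond and C9-O8 drops to a single bond. The named atoms bear 0.57 e more charge, whatever its sign, at the transition state than at the reactant end of the path. In every 100 steps computed alike whose named atoms bear over 0.10 e more charge, signs aside, at the transition state, acetonitrile in the conductor-like model lowers the barrier in 62, raises it in 17 and leaves it about the same in 21: this step belongs to the 62 with the lower barrier; in SMD acetonitrile lowers this step's barrier.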